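Look first at the groups on the reacting atoms in `CO/[CH:1]=[CH:9]\[CH:6]=[CH2:7].c1coc([CH:4]=[O:3])n1>>CO[C@H:1]1[CH:9]=[CH:6][CH2:7][C@H:4](c2ncco2)[O:3]1`. C1 carries a methoxy group and C7 is a bare methylene end, with C9 and C6 between them in the carbon chain. C4 is the aldehyde carbon, O3 is its oxygen, and C4 sits directly on the oxazole ring, at the carbon between the ring oxygen and the ring nitrogen. C7-C4 and C1-O3 are the new bonds, and they close a ring of six atoms. In the product, C6-C9 rises to a double bond, while C1-C9, C6-C7 and C4-O3 drop to single bonds.

The step drawn here, read from left to right, is a hetero-Diels-Alder reaction of a diene with a heterodienophile.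

The forecaster reasoned that the methoxy group would enrich the diene and that the oxazole ring would pull on the carbonyl. It reasoned that an aldehyde would be a weaker partner than an activated alkene. The forecaster argued that the cis double bond at C1-C9 would turn the methoxy group inward and push the barrier up. For the energy of reaction, two pi bonds would be traded for two sigma bonds. The forecaster expected a clearly exothermic step, helped by the strong new carbon-oxygen bond and by two oxygens on C1. It expected less energy released than in an all-carbon case because the lost carbonyl was conjugated with the oxazole ring.

How high is the climb? Here the level is ωB97M-V/def2-TZVP//B3LYP-D3(BJ)/def2-SVP in the gas phase, energies are told in electronic energy and a barrier is measured from the separated molecules, save where something else is named. The saddle point comes out with a barrier of 17.8 kcal/mol at ωB97M-V/def2-TZVP//B3LYP-D3(BJ)/def2-SVP in the gas phase, in electronic energy, above the separated molecules. The blind forecast of 22.0 kcal/mol for the barrier in electronic energy above the separated molecules at ωB97M-V/def2-TZVP//B3LYP-D3(BJ)/def2-SVP in the gas phase proved 4.2 kcal/mol too high.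

A second starting point is the complex of the two partners, the minimum at the reactant end of the path. Measured from there, the saddle point has a barrier of 22.4 kcal/mol at ωB97M-V/def2-TZVP//B3LYP-D3(BJ)/def2-SVP in the gas phase, in electronic energy, above the complex of the two partners. The two zeros also lie apart at the level of the geometries: counted from the complex of the two partners the barrier in electronic energy at B3LYP-D3(BJ)/def2-SVP in the gas phase is 7.0 kcal/mol higher than counted from the separated molecules. One caution: in a basis of this size each partner borrows the other's basis functions once the two are close, which lowers the complex and the transition state by a few kcal/mol against the separated molecules (basis-set superposition).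

Now hold the structures fixed and change only the method. Keeping the structures of the saddle point and of the minima on both sides as B3LYP-D3(BJ)/def2-SVP gave them, the barrier in electronic energy above the separated molecules in the gas phase is 13.0 kcal/mol at B3LYP-D3(BJ)/def2-SVP, 16.3 kcal/mol at M06-2X/6-311+G(d,p), 13.9 kcal/mol at M06-2X/6-31G(d), 14.6 kcal/mol at PBE0-D3(BJ)/def2-TZVP and 17.8 kcal/mol at ωB97M-V/def2-TZVP. With B3LYP-D3(BJ)/def2-SVP as the reference, M06-2X/6-31G(d)//B3LYP-D3(BJ)/def2-SVP moves the barrier, counted from the separated molecules, by no more than 0.9 kcal/mol, in electronic energy in the gas phase: the two values count as about the same. Next in the same comparison, with B3LYP-D3(BJ)/def2-SVP as the reference, PBE0-D3(BJ)/def2-TZVP//B3LYP-D3(BJ)/def2-SVP gives a barrier, counted from the separated molecules, that is 1.6 kcal/mol higher, in electronic energy in the gas phase. Finally, with B3LYP-D3(BJ)/def2-SVP as the reference, M06-2X/6-311+G(d,p)//B3LYP-D3(BJ)/def2-SVP gives a barrier, counted from the separated molecules, that is 3.3 kcal/mol higher, in electronic energy in the gas phase.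

That leaves where the step leads. The calculation gives a reaction energy of -34.3 kcal/mol at ωB97M-V/def2-TZVP//B3LYP-D3(BJ)/def2-SVP in the gas phase, in electronic energy, between the separate, relaxed molecules of the two sides. The blind forecast of -18.0 kcal/mol for the reaction energy in electronic energy between the separate, relaxed molecules of the two sides at ωB97M-V/def2-TZVP//B3LYP-D3(BJ)/def2-SVP in the gas phase proved 16.3 kcal/mol too high. The path itself ends with a reaction energy of -26.4 kcal/mol at ωB97M-V/def2-TZVP//B3LYP-D3(BJ)/def2-SVP in the gas phase, in electronic energy, between the minima at the two ends of the path. The geometry level has a reaction energy of -19.9 kcal/mol at B3LYP-D3(BJ)/def2-SVP in the gas phase, in electronic energy, between the minima at the two ends of the path.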